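`C[C:6](=O)[O:7]/[C:3](C)=[N:4]/C1CC1`

N4-C6 and O7-C6 are the bonds to be made and broken in `C[C:6](=O)[O:7]/[C:3](C)=[N:4]/C1CC1>>C[C:6](=O)[N:4](C1CC1)[C:3](C)=[O:7]`. As drawn, from left to right, this step is a Mumm rearrangement.

The reactant is open-chain apart from its cyclopropyl group, with no formal charge on any atom. Its reacting backbone runs from C6 through O7 and C3 to N4. C6 is a carbonyl carbon: it bears a methyl group and a doubly bonded oxygen, and its remaining bond goes to O7. O7 is a bridging oxygen, singly bonded to both C6 and C3. C3 carries a second methyl group and is doubly bonded to N4. N4 has two neighbours in the drawing, C3 and a carbon of the cyclopropyl group. That group is the one ring in the drawing, three carbons, and it stands unchanged on both sides of the arrow. The two methyl groups and the carbonyl oxygen on C6 take part in none of the bond changes.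

N4-C6 forms, joining the carbon of the acetyl group to the nitrogen. O7-C6 breaks, parting that carbon from the oxygen that linked it to C3. In the same step, C3-O7 rises to a double bond and C3-N4 drops to a single bond. The product is an imide: N4 now bears three carbons, namely C3, C6 and the cyclopropyl carbon, and O7 is now the carbonyl oxygen of C3.

On geometries from B3LYP-D3(BJ)/def2-SVP throughout: electronic energies in the gas phase, with barriers from the reactant at its lowest located minimum. From M06-2X/def2-TZVP to ωB97M-V/def2-TZVP this step's barrier goes from 24.5 kcal/mol to 21.8 kcal/mol: by -2.7 kcal/mol. The 96 steps of its class computed alike show -2.5 kcal/mol in the median for that change, eight of ten between -2.9 kcal/mol and -2.1 kcal/mol: this step lies inside that span. A next step of this class computed alike: its barrier at M06-2X/def2-TZVP plus the class's median, give or take 0.4 kcal/mol, is what to expect at ωB97M-V/def2-TZVP: it held in eight of ten or more of these steps. This step's own sum, 22.0 kcal/mol, misses its barrier at ωB97M-V/def2-TZVP by 0.2 kcal/mol: within the allowance; without the median added the miss is 2.7 kcal/mol; this step is one of the 96 steps counted.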